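`c1coc(C[C:6](=[O:8])[CH2:2][SiH3:9])c1`

What sits on the reacting atoms? I read the left side. C6 is a carbonyl carbon, and O8 is its oxygen. One neighbour of C6 is a methylene link to a furan ring. The other neighbour is C2, a methylene carbon. C2 carries the silyl group, with Si9 at its centre. So the silicon stands on carbon, next to the carbonyl.

I write the step out: `c1coc(C[C:6](=[O:8])[CH2:2][SiH3:9])c1>>c1coc(C[C:6]([O:8][SiH3:9])=[CH2:2])c1`.

The step drawn here, read from left to right, is a 1,3-shift of a silyl group from carbon to oxygen.

I take the drawn bonds one at a time. Si9-O8 forms. Si9-C2 breaks. C2-C6 rises to a double bond. C6-O8 drops to a single bond. On the right side, C2 is a terminal methylene and O8 stands between C6 and Si9. The furan ring and its methylene link look the same on both sides.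

What would one expect from these structures? The forecaster reasoned that silicon would readily expand its coordination. It reasoned that O8 would approach Si9 while Si9-C2 stayed largely intact. The forecaster concluded that Si9-O8 would change earlier than Si9-C2. It expected two stages on the path, with association at oxygen and then release from carbon. The forecaster judged that the transition state should be central. It pictured the change from carbonyl to enol as partly developed there. The forecaster also guessed a barrier height from the awkward pivot that the silyl group would have to make.

Now I walk the path. I fix my conventions. Unless something else is named, an energy here is an electronic energy at B3LYP-D3(BJ)/def2-SVP in the gas phase, and a barrier is counted from the minimum at the reactant end of the path. Charges are IAO charges and bond orders are Wiberg bond orders in the IAO basis.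

Si9 is the atom to follow. I start with its distances to O8 and C2. At 1% of the stretch of the path in which the bonds change the electronic energy at B3LYP-D3(BJ)/def2-SVP in the gas phase is 6.8 kcal/mol above the minimum at the reactant end of the path, with Si9-O8 at 2.55 Å (bond order 0.06), Si9-C2 at 1.93 Å (0.86).

I stay with the same three atoms, Si9, O8 and C2. At 49% of that stretch the energy is 29.3 kcal/mol, with Si9-O8 at 2.02 Å (bond order 0.31), Si9-C2 at 2.14 Å (0.62).

At 49% of that stretch the path is not yet at its end: the energy there lies 34.2 kcal/mol above the minimum at the product end of the path. The calculation gives a -4.9 kcal/mol reaction energy in electronic energy between the minima at the two ends of the path at B3LYP-D3(BJ)/def2-SVP in the gas phase.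

Where does the transition state lie? The transition state lies at 61% of the stretch of the path in which the bonds change. The blind forecast that the transition state would be central holds: judged by how far the bond changes have come at the transition state, 55% on average (under 40% early, over 60% late), the transition state is central; the per cent of the stretch says where it lies on the way, which is another measure.

Where do Si9-O8 and Si9-C2 reach the middle of their change? Si9-O8 reaches half of its change at 58% of the stretch of the path in which the bonds change. Si9-C2 reaches half of its change at 59% of that stretch. The blind forecast that Si9-O8 would change before Si9-C2 along the path stays open: the calculation does not settle it. As for the shape of the path, the forecast that the path would run in two stages does not hold: the path runs in one stage.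

How high is the climb? It comes out as a 28.0 kcal/mol barrier in electronic energy above the minimum at the reactant end of the path at ωB97M-V/def2-TZVP//B3LYP-D3(BJ)/def2-SVP in the gas phase. Beside it stands a 32.5 kcal/mol barrier in electronic energy above the minimum at the reactant end of the path at B3LYP-D3(BJ)/def2-SVP in the gas phase. The blind forecast of 27.0 kcal/mol for the barrier in electronic energy above the minimum at the reactant end of the path at B3LYP-D3(BJ)/def2-SVP in the gas phase lies 5.5 kcal/mol under the calculated value.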